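Every bond stays in place on both sides of this step, and the start and the end are drawn alike. Here is the molecule: `C(#C[CH2:3][N:5]([C:1]([CH3:2])=[O:7])[CH2:4][c:6]1ccccc1)CN1CCCC1`. The source of both energies and geometries is OrbMol v2, a neural network potential. I read the drawing atom by atom. N5 carries C1, C3 and C4. C1 belongs to an acetyl group, with O7 on it and the methyl carbon C2 beside it. C3 opens a chain that runs through a triple bond and on to a pyrrolidine ring, far from my atoms. C4 is the methylene of a benzyl group, and C6 is the ring carbon bonded to it. My axis is C1-N5. The motion is a rotation around the bond from carbon to nitrogen of a tertiary amide. The acetyl group sits on one end of that axis, and the chain and the benzyl group sit on the other. Before the turn C3 stands on the side of O7, and after the turn C4 does.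

The drawing leaves several things open, and I put them to myself. How far does the axis stretch at the top of the path? Does N5 keep its shape or fold? Do C1-O7 and C1-C2 respond? Do the arms on N5 follow, and which way do they lean? What does the passage cost, and do both ends finish level?

I start at the axis. Before the turn C1-N5 is 1.37 Å, at the saddle point 1.45 Å, after the turn 1.37 Å. The angle sum at N5 reads about 335° at the saddle, against 360° before the turn and 360° after the turn. Now I look at the acetyl side. C1-O7 runs from 1.22 Å before the turn to 1.20 Å at the saddle point and to 1.22 Å after the turn. C1-C2 goes from 1.51 Å through 1.50 Å in the transition state to 1.51 Å. I move to the chain. The group joined through N5-C3 turns as well, and at the saddle point the dihedral angle O7-C1-N5-C3 comes to 63°; it is about 5° before the turn and about -175° after the turn. Then I take the benzyl arm. The group joined through N5-C4 turns as well, and at the saddle point the torsion O7-C1-N5-C4 comes to -64°; it is about 175° before the turn and about 5° after the turn. The dihedral angle C1-N5-C4-C6 reads -172° in the transition state, against about -110° before the turn and about -120° after the turn. I picture both arms together. At the transition state both groups on N5 lean toward O7, one on each face of the carbonyl plane.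

Now I turn to the energies. The zero is the starting minimum, with gas-phase electronic energy, where nothing else is named. The passage costs a barrier of 16.5 kcal/mol in electronic energy, and it carries a free energy barrier of 16.2 kcal/mol at 298 K and one atmosphere (low modes treated after Grimme). The barrier rests on one initial conformer. I set the end against the start. End minus start comes to 0.5 kcal/mol in electronic energy, and the two count as level. The free energy of the step at 298 K comes to 0.3 kcal/mol. I keep in mind where my numbers come from. OrbMol v2 approximates ωB97M-V/def2-TZVPD. One last route around this axis stays on my list. Only one of the two ways over the top was computed.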